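We draw the step and read the groups off it: `CCC/[N:3]=[C:7](\C)[N:1]=[N+:4]=[N-:5]>>CCC[n:3]1[c:7](C)[n:1][n:4][n:5]1`. N3 carries a propyl group and is double-bonded to C7. C7 carries a methyl group and is also joined to N1, the attached end of the azide chain N1, N4, N5. N4 bears the formal plus charge, and N5, at the far end of the chain, bears the formal minus charge.

The step drawn here, read from left to right, is an azide-tetrazole ring closure.

The new bond is N3-N5, and no bond breaks as drawn. The product `CCCn1nnnc1C` holds a five-membered ring of four nitrogens and one carbon.

What should this step cost? The forecaster pictured the lone pair on N3 attacking N5. It reasoned that the azide must bend at N4 and that this bending would be the main cost. It expected part of the barrier to be the price of reaching a conformer that can close. The forecaster argued that the aromatic ring taking shape should keep the bending cost in check. For the whole step the forecaster expected a product lying below the reactant. It reasoned that the aromatic gain should outweigh the losses on closing the ring.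

Now we need a convention for the board: barriers are counted from the reactant at its lowest located minimum; unless something else is named they are given in electronic energy, in the gas phase, at ωB97M-V/def2-TZVP//B3LYP-D3(BJ)/def2-SVP. On that count the calculation gives a barrier of 14.4 kcal/mol in electronic energy above the reactant at its lowest located minimum at ωB97M-V/def2-TZVP//B3LYP-D3(BJ)/def2-SVP in the gas phase. The blind forecast of 16.0 kcal/mol for the barrier in electronic energy above the reactant at its lowest located minimum at ωB97M-V/def2-TZVP//B3LYP-D3(BJ)/def2-SVP in the gas phase lies 1.6 kcal/mol over the calculated value and counts as a hit.

We go on through the kinds of energy, starting from that bare electronic value. Zero-point energy comes next, with a barrier of 14.1 kcal/mol in electronic energy with zero-point energy above the reactant at its lowest located minimum at ωB97M-V/def2-TZVP//B3LYP-D3(BJ)/def2-SVP in the gas phase. The enthalpy of activation is the enthalpy of the saddle point minus that of the reactant, with thermal motion included. Here we write down a barrier of 13.7 kcal/mol in enthalpy above the reactant at its lowest located minimum at ωB97M-V/def2-TZVP//B3LYP-D3(BJ)/def2-SVP in the gas phase. Free energy enters with a barrier of 14.6 kcal/mol in free energy (harmonic, 1 atm) above the reactant at its lowest located minimum at ωB97M-V/def2-TZVP//B3LYP-D3(BJ)/def2-SVP in the gas phase. The low modes get their own treatment in a barrier of 14.6 kcal/mol in free energy (low modes after Grimme, 1 atm) above the reactant at its lowest located minimum at ωB97M-V/def2-TZVP//B3LYP-D3(BJ)/def2-SVP in the gas phase. A change of standard state brings us to a barrier of 14.6 kcal/mol in free energy (low modes after Grimme, 1 M) above the reactant at its lowest located minimum at ωB97M-V/def2-TZVP//B3LYP-D3(BJ)/def2-SVP in the gas phase. Its harmonic twin is a barrier of 14.6 kcal/mol in free energy (harmonic, 1 M) above the reactant at its lowest located minimum at ωB97M-V/def2-TZVP//B3LYP-D3(BJ)/def2-SVP in the gas phase.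

From where do we count? The path has its own end on the reactant side, and that end is a second place to start. From there we read a barrier of 13.7 kcal/mol in electronic energy above the minimum at the reactant end of the path at ωB97M-V/def2-TZVP//B3LYP-D3(BJ)/def2-SVP in the gas phase.

Where does the step lead? Our first entry is a reaction energy of -17.7 kcal/mol in electronic energy between the minima at the two ends of the path at B3LYP-D3(BJ)/def2-SVP in the gas phase. The step ends with a reaction energy of -23.6 kcal/mol in electronic energy between the minima at the two ends of the path at ωB97M-V/def2-TZVP//B3LYP-D3(BJ)/def2-SVP in the gas phase. The third entry is a reaction energy of -23.4 kcal/mol in electronic energy between the separate, relaxed molecules of the two sides at ωB97M-V/def2-TZVP//B3LYP-D3(BJ)/def2-SVP in the gas phase. The blind forecast of -13.0 kcal/mol for the reaction energy in electronic energy between the separate, relaxed molecules of the two sides at ωB97M-V/def2-TZVP//B3LYP-D3(BJ)/def2-SVP in the gas phase lies 10.4 kcal/mol over the calculated value.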